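Here is today's step: `N[C:7](=[O:1])[N:9]1C[CH2:2]1>>N[C:7]1=[N:9]C[CH2:2][O:1]1`. The forecaster pictured a ring expansion, with the three-membered ring on N9 opening into a five-membered ring. You can check the bookkeeping on the drawing. N9 sits in a three-membered ring with C2 and one further carbon, and C7 carries the amino group and the double bond to O1. On the right, O1-C2 forms, N9-C2 breaks, C7-N9 rises to a double bond, and C7-O1 drops to a single bond. The new ring has five atoms.

What role would each atom play? The forecaster reasoned that O1 would attack as the nucleophile and that N9 would leave from C2. It mistakenly expected C2 to be attacked from the side opposite the breaking bond; O1 is tied to N9 through C7 and can reach C2 only from the same side as that bond.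

How high should that climb be? The forecaster judged the attack of a neutral carbonyl oxygen on a saturated carbon to be demanding. It thought that O1 would have to reach around to C2 at a poor angle. The forecaster argued that opening the small ring would ease the cost. It also reasoned that the carbonyl group on N9 and the amino group on C7 would help, and it concluded that a real barrier would remain.

And where should the transition state lie? The forecaster reasoned that a strongly exothermic step would pull it toward the reactant. It also reasoned that O1 would need to come close to bonding distance with N9 still attached, and that the two partial bonds would therefore be comparable. The forecaster concluded that the transition state would be central, with N9-C2 stretched and O1-C2 somewhat longer.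

Now you can turn to the calculation. Barriers are counted from the minimum at the reactant end of the path; unless something else is named they are given in electronic energy, in the gas phase, at ωB97M-V/def2-TZVP//B3LYP-D3(BJ)/def2-SVP. Start with the two ends of the path, where the calculation has a reaction energy of -8.9 kcal/mol in electronic energy between the minima at the two ends of the path at ωB97M-V/def2-TZVP//B3LYP-D3(BJ)/def2-SVP in the gas phase. And the climb between them? It comes out as a 50.8 kcal/mol barrier in electronic energy above the minimum at the reactant end of the path at ωB97M-V/def2-TZVP//B3LYP-D3(BJ)/def2-SVP in the gas phase. The blind forecast of 33.0 kcal/mol for the barrier in electronic energy above the minimum at the reactant end of the path at ωB97M-V/def2-TZVP//B3LYP-D3(BJ)/def2-SVP in the gas phase was 17.8 kcal/mol too low.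

What does the saddle point look like? The optimised structure has a single imaginary frequency of 575i cm-1, and the reacting atoms form a ring of four atoms. Take the breaking bond next. The path starts from an N9-C2 distance of 1.44 Å at the reactant end of the path, and the saddle point shows an N9-C2 distance of 2.11 Å at the transition state. The forecast of 1.98 Å for N9-C2 was 0.13 Å too short, which counts as a hit. Now the forming bond. The path runs to an O1-C2 distance of 1.44 Å at the product end of the path, and the saddle point shows an O1-C2 distance of 2.29 Å at the transition state. The forecast of 2.12 Å for O1-C2 was 0.17 Å too short.

Which of the two moves more in the imaginary mode? O1-C2 makes up 62% of the stretching of the two forming and breaking bonds in the imaginary mode, and N9-C2 makes up 38% of the stretching of the two forming and breaking bonds in the imaginary mode.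

Now for the bonding itself. By bond order is meant the Wiberg bond order in the IAO basis, by charge the IAO charge, at B3LYP-D3(BJ)/def2-SVP. What about the charge on N9? The calculation has a charge of -0.29 e on N9 at the reactant end of the path and a charge of -0.44 e on N9 at the transition state.

Around C7, the saddle point carries a bond order of 1.24 for C7-N9 and a bond order of 1.45 for C7-O1. On the two bonds at C2, you find a bond order of 0.23 for O1-C2 and a bond order of 0.47 for N9-C2. By this measure, the two partial bonds are less alike than the forecaster expected. How far has each of them come? O1-C2 has made 24% of its change in bond order, and N9-C2 has made 53% of its change in bond order. On average the two forming and breaking bonds stand at 39% of their change in bond order. The blind forecast that the transition state would be central does not hold: the saddle point is early.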